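The groups beside the moving bond come first. In case A, `[C@@H:1]1([c:6]2cnc(cc2C)-c2cc(ccc2)Cl)C[C@@H]([CH2:3][N:4]1[C:2](=[O:5])C1CCC1)O`, the carbonyl carbon C2 holds a cyclobutyl group and the oxygen O5, and N4 sits inside a pyrrolidine ring, flanked by C1, a ring carbon carrying a pyridine ring, and by the methylene carbon C3. In case B, `[CH2:10]1C[C@@H]([CH2:11][N:9]1[C:8](=[O:13])[c:12]1[cH:7]c(on1)C(C)C)c1nc(cc(c1)-c1cn(nc1)C)C`, the carbonyl carbon C8 holds an isoxazole ring through C12 and the oxygen O13, and N9 also sits inside a pyrrolidine ring, flanked by the methylene carbons C10 and C11, with the pyridine ring attached further round that ring, away from N9.

Each shows a rotation about the carbon-nitrogen bond in a tertiary amide. Alike at the axis: each nitrogen carries a carbonyl carbon, and its remaining bonds tie back into a pyrrolidine ring. OrbMol v2 (a neural network potential) supplied both energies and geometries. Different at the axis: on the carbonyl side, a saturated cyclobutyl group stands against an aromatic isoxazole ring; on the nitrogen side, the substituted carbon C1 stands against the methylene carbon C11.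

Case A first. At the start C1 of case A stands on the side of O5, and at the end C3 does. At the start C2-N4 of case A is 1.36 Å, at the saddle point 1.45 Å, at the end 1.36 Å. The bond C6-C1 ties the pyridine ring to the pyrrolidine ring. C6-C1 of case A turns as well on the way.

Now case B. C10 and C11 of case B trade places: C10 is on the side of O13 at the start, C11 at the end. The torsion angle O13-C8-N9-C10 of case B reads 62° at the transition state, against about 0° at the start and about 175° at the end. The torsion O13-C8-N9-C11 of case B moves from about -175° through -63° at the saddle point to about 5°. At the saddle point both groups on N9 of case B lean toward O13, one on each face of the carbonyl plane. C8-N9 of case B moves from 1.34 Å through 1.42 Å in the transition structure to 1.34 Å. At the saddle point the sum of the three bond angles at N9 of case B comes to about 335°; it is 360° at the start and 360° at the end. C8-O13 of case B goes from 1.22 Å at the start to 1.21 Å at the transition state and to 1.23 Å at the end. The isoxazole ring hangs on C8 through C12, worth tracking as well. C8-C12 of case B reads 1.49 Å at the saddle, against 1.50 Å at the start and 1.50 Å at the end. The tilt about C8-C12, counted from flat, of case B is about 15° at the start, about 0° in the transition state and about 10° at the end.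

Energies next. Gas-phase electronic energy is meant, counted from the starting form. The paths give a climb of 14.3 kcal/mol to the saddle point for case A and a barrier of 20.1 kcal/mol for case B. One starting conformer of each molecule was followed. The end minus the start of case A is 0.0 kcal/mol, too little to call one the lower. The end minus the start of case B comes to 0.1 kcal/mol, and the two count as level. The potential was fitted to ωB97M-V with def2-TZVPD. Start and end share a drawing in each case, and only the side of the carbonyl oxygen tells them apart. Each molecule has a single located saddle point here, and others may exist. Now the comparison across the pair. Case A passes over a barrier 5.8 kcal/mol lower than that of case B. A caution before pinning that gap on the cyclobutyl group, the isoxazole ring or C1 alone: the pyridine ring of case A carries a chlorophenyl group, that of case B carries a methylpyrazole group, and the pyrrolidine ring of case A carries a hydroxyl group. These molecules differ in more than the groups next to the axis.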